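`CCOC(=O)C(C)(C)[C:3]#[CH:1].C[S:9][OH:4]>>CCOC(=O)C(C)(C)/[CH:3]=[CH:1]/[S@:9](C)=[O:4]`

`CC(C)(c1cccc(Cl)c1)[C:3]#[CH:1].C[S:9][OH:4]>>CC(C)(c1cccc(Cl)c1)/[CH:3]=[CH:1]/[S@:9](C)=[O:4]`

The two reactions shown share their class: either one, taken from left to right as drawn, is a syn addition of a sulfenic acid to an alkyne over five centres, giving the vinyl sulfoxide.

A single group separates the two structures: the ethoxycarbonyl member has an ester group where the 3-chlorophenyl member has a chlorine-bearing benzene ring. The left-hand side of each reaction holds two molecules. One is a terminal alkyne, with C1 as the end carbon bearing its hydrogen and C3 as the inner carbon of the triple bond. The other is the sulfenic acid, in which S9 carries a methyl group and O4, and O4 carries H4. The right-hand side holds one molecule, the vinyl sulfoxide. It has two bonds that the left-hand side lacks: C3-H4, which puts a hydrogen on the inner carbon, and C1-S9, which joins the end carbon to sulfur. The bond O4-H4 is gone, and O4 stands as the doubly bonded sulfoxide oxygen on S9. C3-C1, a triple bond on the left-hand side, is a double bond on the right-hand side. The changed group sits on none of these atoms. On both sides of both reactions it is attached to a carbon bearing two methyl groups, and that carbon is bonded to C3, which places one carbon between the group and C3. The point of attachment is the carbonyl carbon in the ethoxycarbonyl member and a ring carbon in the 3-chlorophenyl member, whose chlorine stands meta to it.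

What is compared throughout is the reaction energy at B3LYP-D3(BJ)/def2-SVP in the gas phase; a reaction energy is, for both members, the difference between the separate, relaxed molecules of the two sides, left-hand side subtracted from right-hand side; two reaction energies within 1.0 kcal/mol of each other are too close to call; otherwise the more negative one is named as the lower; neither kind of energy has structures of its own: structures and harmonic frequencies are those of B3LYP-D3(BJ)/def2-SVP; in the free energies the temperature is 298.15 K and each molecule is an ideal gas at 1 atm; a product that is one molecule has less free motion than the two reactants had, and only the free energy counts that loss of entropy. Taken in electronic energy, the reaction energy is -27.0 kcal/mol in the ethoxycarbonyl member's case and -26.5 kcal/mol in the 3-chlorophenyl member's; the two differ by 0.5 kcal/mol: too close to call. In free energy the ethoxycarbonyl member shows a reaction energy of -12.3 kcal/mol, the 3-chlorophenyl member one of -11.0 kcal/mol: the ethoxycarbonyl member is lower in reaction energy by 1.3 kcal/mol. Run the 3-chlorophenyl member's reaction forwards and the ethoxycarbonyl member's backwards, on paper: the energy of that exchange is the 3-chlorophenyl member's reaction energy less the ethoxycarbonyl member's. Between electronic energy and free energy the shifts in reaction energy are +14.7 kcal/mol for the ethoxycarbonyl member, +15.5 kcal/mol for the 3-chlorophenyl member; the difference between the two changes by 0.8 kcal/mol, from +0.5 kcal/mol to +1.3 kcal/mol. For this class the count runs over 217 pairs, which draw on 172 reactions: the median sizes are 14.9 kcal/mol for the shift of a reaction energy and 0.4 kcal/mol for the change of a difference; in eight pairs out of ten the change stays at 0.8 kcal/mol or less; a lower member can be named in electronic energy in 144 pairs: in free energy the same member is lower in 135, the other in none, and the call is too close in 9; this pair was itself counted. If a further pair from the class is to be judged, take the difference as it stands in electronic energy and use that value in free energy: eight pairs out of ten stay within 0.8 kcal/mol; of the 144 ranked pairs the ranking survives in 135; single reaction energies are shifted at least twice as much, 14.9 kcal/mol against 0.4 kcal/mol in the median; agreement between the two settings is counted; the accuracy of the harmonic treatment is a separate matter. The rule, applied to this pair, misses by 0.8 kcal/mol, within the 0.8 kcal/mol allowed; in electronic energy no lower member can be named, while in free energy the ethoxycarbonyl member lies lower.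

How often such an estimate holds was counted on some computed cases of the class; for further cases it may hold less often.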